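What the forecaster could see: the two structures, the bonds that change, the level, the medium and what was asked. What it could not see: any number of the calculation. Partner A is `C[c:5]1[n:6][n:9][cH:7][n:2][n:8]1`, which bears N2, C5, N6, C7, N8 and N9, and partner B is `O=C/[CH:3]=[CH:10]/C(F)(F)F`, which bears C3 and C10.

Reading the drawings, partner A is a six-membered ring with four nitrogens. C5 carries the methyl group and C7 carries a hydrogen, and these two carbons sit opposite each other in the ring. In partner B, C3 carries the aldehyde group and C10 carries the trifluoromethyl group. Two bonds form, C5-C10 and C7-C3, and the result is a bicyclic adduct. C10-C3 drops to a single bond. C5-N6, C5-N8, N2-C7 and N9-C7 drop to single bonds as well, while N6-N9 and N8-N2 rise to double bonds.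

The forecaster reasoned that partner A should be an electron-poor ring that reacts best with electron-rich alkenes. It thought that the aldehyde on C3 and the trifluoromethyl group on C10 should both withdraw electrons, and that the partners should be mismatched in polarity. So the forecaster expected a barrier on the high side for this kind of step. For the lengths, the forecaster reasoned that the methyl group on C5 and the trifluoromethyl group on C10 should push C5-C10 out to a long distance. It expected C7-C3 to be the shorter of the two, with a hydrogen on C7 and the aldehyde end of the alkene at C3. The forecaster judged that both distances should still lie beyond bonding range, and it concluded that the transition state should be central.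

On to the calculation, and the barrier comes next. What follows is electronic energy at ωB97M-V/def2-TZVP on geometries from B3LYP-D3(BJ)/def2-SVP in the gas phase wherever nothing else is named, with each barrier counted from the complex of the two partners. The step has a barrier in electronic energy above the complex of the two partners at ωB97M-V/def2-TZVP//B3LYP-D3(BJ)/def2-SVP in the gas phase that comes to 23.3 kcal/mol. The blind forecast of 21.0 kcal/mol for the barrier in electronic energy above the complex of the two partners at ωB97M-V/def2-TZVP//B3LYP-D3(BJ)/def2-SVP in the gas phase lies 2.3 kcal/mol under the calculated value. The step as a whole carries a reaction energy of -15.7 kcal/mol in electronic energy between the minima at the two ends of the path at ωB97M-V/def2-TZVP//B3LYP-D3(BJ)/def2-SVP in the gas phase. On the frontier orbitals, the gap from the HOMO of partner A to the LUMO of partner B at B3LYP-D3(BJ)/def2-SVP, 3.8 eV, is smaller than the gap from the HOMO of partner B to the LUMO of partner A at B3LYP-D3(BJ)/def2-SVP, 4.7 eV.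

Now the geometry of the saddle point, which has a single imaginary frequency of 448i cm-1. Take the methyl and trifluoromethyl side of the ring first. The optimised structure has a C5-C10 distance of 2.18 Å at the transition state. The forecast of 2.45 Å for C5-C10 is 0.27 Å longer than the calculated value. The path ends on a C5-C10 distance of 1.57 Å at the product end of the path.

The other new bond shows a C7-C3 distance of 2.09 Å at the transition state. The forecast of 2.15 Å for C7-C3 is 0.06 Å longer than the calculated value and counts as a hit. Its path ends on a C7-C3 distance of 1.56 Å at the product end of the path. C7-C3 at the transition state, 2.09 Å, is shorter than C5-C10, 2.18 Å. In the imaginary mode itself, C5-C10 makes up 45% of the stretching of the two forming bonds in the imaginary mode, and C7-C3 makes up 55% of the stretching of the two forming bonds in the imaginary mode.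

Next come the bond orders, and a note for later: bond orders are Wiberg bond orders in the IAO basis and charges are IAO charges, at B3LYP-D3(BJ)/def2-SVP. The saddle point has a bond order of 0.37 for C5-C10 at the transition state and a bond order of 0.38 for C7-C3. Inside the ring of partner A, the calculation has a bond order of 1.63 for N8-N2 and a bond order of 1.62 for N6-N9. The old alkene bond shows a bond order of 1.42 for C10-C3.

How far have the bonds come? C5-C10 has made 40% of its change in bond order, and C7-C3 has made 42% of its change in bond order. On average the two forming bonds stand at 41% of their change in bond order. The step has a synchronicity of 0.99 at the transition state, and at the transition state, C7-C3 and C5-C10 are about equally far along. Along the path the bonds change in one stage. The blind forecast that the transition state would be central holds: the transition state is central.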